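Read as drawn, the alcohol `C[CH:4](C)[CH:1]([CH3:3])[OH:9]` carries four things on its carbinol carbon C1: the hydroxyl group with O9 and H9, a hydrogen, a methyl group whose carbon is C3, and an isopropyl group whose central carbon is C4. Its partner is formic acid, `[O:8]=[CH:6]O`, in which the formyl carbon C6 bears a hydrogen, a hydroxyl group and the doubly bonded oxygen O8. The two carbon substituents on C1 are what make a fork possible.

In channel 2, written `O[CH:6]=[O:8].CC(C)[CH:1]([OH:9])[CH3:3]>>CC(C)[CH:1]=[O:9].O[CH:6]([OH:8])[CH3:3]`, the bond C3-C1 breaks and the bond C6-C3 forms. Beside this, H9-O9 breaks and O8-H9 forms. In the drawn structures C1-O9 rises to a double bond and C6-O8 drops to a single bond. The products are the aldehyde `CC(C)C=O` and the diol `CC(O)O`. In channel 1, written `O[CH:6]=[O:8].C[CH:1]([OH:9])[CH:4](C)C>>C[CH:1]=[O:9].C[CH:4](C)[CH:6](O)[OH:8]`, the hydrogen and the two oxygens play the same parts, and the carbon that changes partners is C4 of the isopropyl group. There C4-C1 breaks and C6-C4 forms. The products are `CC=O` and `CC(C)C(O)O`. In each channel the reacting atoms form a ring of six atoms at the transition state.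

What would one make of this fork from the structures alone? The forecaster pictured the migrating carbon as bound to both its old and its new partner and as carrying a partial positive or radical-like character. It reasoned that the secondary carbon of the isopropyl group would bear this better than a methyl carbon, since its two methyl groups could donate and spread the charge. The forecaster argued that the bond from the carbinol carbon to the isopropyl carbon should be the weaker of the two and should need less energy to stretch. Against this, the forecaster thought that the methyl groups of the isopropyl unit would press on the formic acid framework, but it expected the electronic help to outweigh that. The forecaster judged that the product sides would differ little in stability, and it expected that channel 1 would have the lower barrier.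

For the energies, the level is B3LYP-D3/TZVP in the gas phase and the energies are given in electronic energy, unless something else is named; a barrier is counted from the separate reactants, each as the data set optimised it on its own. The energies are the RGD1 data set's own, at B3LYP-D3/TZVP; the set assigned each saddle point to its reaction with a trained classifier and reports no path followed from any of them at a DFT level; bond orders and charges are ours, at B3LYP-D3(BJ)/def2-SVP on the data set's geometries. On the two barriers, the blind forecast that channel 1 would have the lower barrier does not hold: the barrier in electronic energy at B3LYP-D3/TZVP in the gas phase (above the separate reactants, each as the data set optimised it on its own) on channel 1, 66.3 kcal/mol, and that on channel 2, 65.6 kcal/mol, are about the same. As a difference, the barrier in electronic energy at B3LYP-D3/TZVP in the gas phase (above the separate reactants, each as the data set optimised it on its own) of channel 2 and that of channel 1 lie 0.7 kcal/mol apart, which counts as about the same. No winner is named among these channels: the data set holds further channels from this reactant that are not told here.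

The product sides come next: the reaction energy in electronic energy at B3LYP-D3/TZVP in the gas phase (between the molecules of the two sides, each as the data set optimised it on its own) on channel 2, 9.5 kcal/mol, is higher than that on channel 1, 5.7 kcal/mol.

The remaining question is what sets the two saddle points apart. Throughout, by bond order is meant the Wiberg bond order in the IAO basis, by charge the IAO charge, at B3LYP-D3(BJ)/def2-SVP on the data set's geometries. In position, the transition state is central in both channels. Much is shared: the two channels are about the same in the mean share of their change in bond order that the four forming and breaking bonds have made, the charge on C1, the charge on O9, the charge on H9 and the synchronicity, all at the transition state.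

Within channel 2 the breaking carbon-carbon bond can be set against its three companions. The calculation finds that C3-C1 is further along than C6-C3 at the transition state of channel 2. Against the two bonds to hydrogen, at the transition state of channel 2, C3-C1 is further along than O8-H9, and at the transition state of channel 2, H9-O9 is less advanced than C3-C1. For channel 1 the corresponding statements concern the bonds to hydrogen: C4-C1 is further along than O8-H9 at the transition state of channel 1, and C4-C1 is further along than H9-O9 at the transition state of channel 1.

The charges give the other contrast, atom by atom. The migrating carbon has a charge of -0.59 e on C3 at the transition state of channel 2, and the formyl carbon has a charge of 0.36 e on C6. The counterparts are a charge of -0.22 e on C4 at the transition state of channel 1 and a charge of 0.34 e on C6. At the oxygen that receives H9, the charge on O8 at the transition state of channel 1, -0.52 e, is more negative than that at the transition state of channel 2, -0.48 e.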